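Bonds to be made and broken, by label, in `C[C:3]1=[C:6](c2ccc(C(F)(F)F)cc2)[CH2:4][C:7](=O)[O:1][CH2:2]1>>C[C:3]([C:6](c1ccc(C(F)(F)F)cc1)=[CH2:4])=[CH2:2].O=[C:7]=[O:1]`: C4-C7, C2-O1, C4-C6, C3-C2, O1-C7 and C6-C3. The step drawn here, read from left to right, is a retro-hetero-Diels-Alder loss of carbon dioxide from a 3,6-dihydro-2-pyranone to a diene.

Reactant first. Its six-membered ring runs C3, C6, C4, C7, O1, C2 and back to C3. C3 and C6 share the double bond of the ring. C3 carries a methyl group. C6 carries a phenyl ring with a trifluoromethyl group para to the point of attachment. C4 is a methylene that links C6 to the carbonyl carbon C7. C7 bears the exocyclic carbonyl oxygen, which has no label, and the ring oxygen O1. O1 links on to C2, a second methylene, which is joined to C3.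

Two single bonds of the ring are lost. C4-C7 breaks, which parts C4 from the carbonyl carbon. C2-O1 breaks, which parts C2 from the ring oxygen. O1-C7 rises to a double bond, and C7 now bears two doubly bonded oxygens and nothing else: that unit is the carbon dioxide. On the carbon side, C4-C6 rises to a double bond, C3-C2 rises to a double bond, and C6-C3 drops to a single bond. No hydrogen changes its atom: C4 and C2 are now the methylene ends of the diene. C3 keeps its methyl group and C6 keeps its aryl ring, and these two carbons are the inner pair of the diene.

Both barriers are electronic energies in the gas phase, counted from the reactant at its lowest located minimum, on geometries from B3LYP-D3(BJ)/def2-SVP. This step's barrier reads 38.7 kcal/mol at B3LYP-D3(BJ)/def2-SVP and 44.8 kcal/mol at ωB97M-V/def2-TZVP, a move by +6.1 kcal/mol. In its class, 476 steps computed alike, the same change comes to +5.8 kcal/mol in the median and to between +4.9 kcal/mol and +7.3 kcal/mol in eight of ten: this step lies inside that span. For a next step of this class computed alike: add the class's median to the barrier at B3LYP-D3(BJ)/def2-SVP and allow for 1.5 kcal/mol: so near the sum came to the barrier at ωB97M-V/def2-TZVP in eight of ten or more of these steps. On this step itself 38.7 kcal/mol with the median added gives 44.5 kcal/mol, 0.3 kcal/mol from the 44.8 kcal/mol at ωB97M-V/def2-TZVP: within that allowance.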